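The forecaster thought at once of the charges in `[O:11]=[c:1]1cccc[nH:9]1.CC(C)(C)O[C@:8](Oc1ccccc1)([N@H+:6](CC[C@H]1CCCc2sccc21)CC1CCCCC1)[O-:4]>>C(C[C@@H]1c2c(CCC1)scc2)[N:6](CC1CCCCC1)[C@@:8](Oc1ccccc1)(OC(C)(C)C)[OH:4].c1c[n:9][c:1]([OH:11])cc1`: on atoms bound to the same carbon, in the gas phase, they should be poorly stabilised. The step is a proton relay through 2-pyridone that turns a zwitterionic tetrahedral adduct into the neutral one.

The drawing shows two partners. In the pyridone, H9 sits on the ring nitrogen N9 and O11 is the carbonyl oxygen. In the substrate, the tetrahedral carbon C8 bears a tert-butoxy oxygen, a phenoxy oxygen, O4 with a formal negative charge, and N6 with a formal positive charge. N6 also carries H6, a cyclohexylmethyl group and a chain of two carbons that ends on a ring system holding a thiophene. Across the arrow, O4-H9 and H6-O11 form, while N6-H6 and N9-H9 break. In the products the former H9 sits on O4, the former H6 sits on O11, and the adduct bears no formal charge.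

The forecaster reasoned that O4 would be a very strong base and that the ammonium on N6 would be a strong acid. The forecaster assumed that the reactant would hold both protons partly drawn toward their acceptors. It reasoned that the barrier should be set mainly by the heavy atoms tightening this ring of contacts between the partners. The forecaster expected the transfer of H9 to O4 to run ahead of the transfer of H6 because it would carry the strongest driving force. It pictured H9 shared between N9 and O4 in the transition structure. It expected N6-H6 to be stretched somewhat past a normal ammonium bond, since the contact with O11 should pull on it.

The source of both geometries and energies is OrbMol v2, a neural network potential. The measure is gas-phase electronic energy, from the minimum on the reactant side; at the reactant end the molecules lie together as a single complex.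

For the overall step the calculation gives a reaction energy of 2.1 kcal/mol, from one end of the path to the other, where the products remain together as one complex. The computed height of the step is a barrier of 6.5 kcal/mol. The blind guess of 2.5 kcal/mol for the barrier lies 4.0 kcal/mol under the calculated value. Only one starting arrangement and conformer of the partners was followed.

The bonds to hydrogen come next. GFN2-xTB provided the bond orders, of Wiberg's kind. In the reactant the two bonds to nitrogen appear as N6-H6 measuring 1.04 Å at the start of the path and N9-H9 measuring 1.05 Å at the path's start. In the products the two new bonds to oxygen appear as O4-H9 measuring 0.99 Å at the product end of the path and H6-O11 measuring 1.00 Å at the product end of the path.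

At the transition state the atoms of the pyridone hold N9-H9 measuring 1.56 Å in the transition state and H6-O11 measuring 1.30 Å at the saddle point. The same structure carries a bond order of 0.17 for N9-H9 and a bond order of 0.36 for H6-O11. Two carbon-oxygen bonds belong to this picture as well, with a bond order of 1.06 for C8-O4 and a bond order of 1.30 for O11-C1.

On the substrate, the bond that forms at the alkoxide oxygen appears as O4-H9 measuring 1.04 Å at the transition state, with a bond order of 0.68 for O4-H9. The forecast of 1.22 Å for O4-H9 is 0.18 Å longer than the calculated value. At the nitrogen of the substrate, the computed structure has N6-H6 of length 1.21 Å at the saddle point, with a bond order of 0.52 for N6-H6. The guess of 1.15 Å for N6-H6 is 0.06 Å shorter than the calculated value. The potential was built to copy ωB97M-V with def2-TZVPD. One shift fitted to DFT on related steps lowered the energy of the saddle point by three tenths of a kcal/mol. Zero-point energy is left out of the electronic energies, while a hydrogen moves in this step.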